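Put yourself in the forecaster's seat. You could see the structures, the bonds that change, the level and the medium; you could see no number of the calculation. What lay on the desk? This drawing of the substrate and the pyridone: `CO/N=C1\CN(c2nc3c(cc2F)C(=O)[C@@H](C(=O)O)CN3C2CC2)C[C@]12C[N@@H+:10]([C@@](Oc1ccccc1)(OC(C)(C)C)[O-:8])C2.[c:1]1(cccc[nH:7]1)=[O:9]>>c12cc(F)c(nc2N(C2CC2)C[C@H](C(O)=O)C1=O)N1C/C(C2(C[N:10]([C@](OC(C)(C)C)(Oc3ccccc3)[OH:8])C2)C1)=N\OC.[OH:9][c:1]1cccc[n:7]1`.

As drawn, the step is a proton relay through 2-pyridone which converts a zwitterionic tetrahedral adduct into the neutral form.

What can you read off it? In the substrate N10 carries H10 and a positive charge. N10 is bonded to the carbon that bears O8, and O8 carries a negative charge. In the pyridone N7 carries H7, and O9 is doubly bonded to C1. Two bonds form, O8-H7 and H10-O9. Two bonds break, N10-H10 and N7-H7. O9-C1 falls to a single bond.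

How high should the barrier be? The forecaster reasoned that the two charges sat close together and that nothing would stabilise them in the gas phase. It expected neutralising them to release a great deal of energy despite the cost of changing the pyridone's form. The forecaster concluded that so strongly downhill a step should have a low barrier. It also thought that little reorganisation would be needed beyond moving the protons.

And where should the protons stand at the transition state? The forecaster reasoned that O8 was the strongest base present and that H7 was fairly acidic. It therefore expected H7 to be the proton further across, with O8-H7 somewhat stretched. The forecaster thought O9 would become a good acceptor only once H7 had left. H10 should stay nearer N10 for that reason, with N10-H10 stretched only modestly. It also expected the contact between H10 and O9 to lengthen N10-H10 in the reactant.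

Now the calculation. The geometries and energies stem from a neural network potential named OrbMol v2. For everything below, the measure is gas-phase electronic energy, from the minimum on the reactant side; at the reactant end the molecules form a single complex.

How high is the climb? It comes out as a barrier of 6.1 kcal/mol. The blind forecast of 3.5 kcal/mol for the barrier was 2.6 kcal/mol too low. Just one starting conformer and arrangement of the partners was followed.

What of the balance between the two sides? Next comes a reaction energy of 0.8 kcal/mol from one end of the path to the other, with the products still together as one complex. At this level, and measured from complex to complex, the forecast of a strongly downhill step did not hold.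

Now the bonds themselves. Consider the two that form. The calculation yields O8-H7 measuring 1.00 Å in the path's last minimum and H10-O9 at 1.01 Å at the end of the path. You can set these beside the saddle point, which has H10-O9 of length 1.36 Å in the transition state and O8-H7 at 1.14 Å in the transition state. The forecast of 1.20 Å for O8-H7 was 0.06 Å too long.

The bond orders are Wiberg's, from GFN2-xTB. How far have the two forming bonds come? You read an O8-H7 bond order of 0.52 in the transition structure and an H10-O9 bond order of 0.29. What about the carbon-oxygen bond of the pyridone? There you read an O9-C1 bond order of 1.36. And the two bonds that break? They stand at an N10-H10 bond order of 0.60 and an N7-H7 bond order of 0.34.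

Their lengths complete the case. The calculation shows N10-H10 at 1.05 Å at the reactant end and N7-H7 at 1.05 Å at the path's reactant end. Set beside them, the saddle point has N7-H7 at 1.37 Å in the transition structure and N10-H10 at 1.15 Å in the transition structure. The guess of 1.13 Å for N10-H10 lay 0.02 Å too short. The potential approximates ωB97M-V in def2-TZVPD. The energy of the saddle point was lowered by three tenths of a kcal/mol, to match DFT on steps of this kind. Zero-point energy is missing from the electronic energies, and a hydrogen moves in this step.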